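One bond has to be made and one has to be broken in `C[O:7][C:1][CH3:9]>>C[O:7][CH:1]=[CH2:9]`. H9-C1 forms. H9-C9 breaks. The step drawn here, read from left to right, is a 1,2-shift of hydrogen in a singlet carbene. The reactant, `C[O:7][C:1][CH3:9]`, is an open chain of four heavy atoms: the methyl carbon of a methoxy group, then O7, C1 and C9. C1 is the carbene carbon. As drawn, it has two neighbours, O7 on one side and C9 on the other, and it bears no hydrogen. O7 has two single bonds, one to C1 and one to the methyl carbon of the methoxy group. C9 is the carbon of a second methyl group and bears three hydrogens. One of these is the named H9, and the other two stay on C9 throughout the drawn change. H9 therefore starts on C9 and ends on C1, two atoms joined directly to each other, and the shift spans the single bond C9-C1. The atoms at which bonds are made and broken are H9, C1 and C9. O7 is attached to C1 by a single bond in both drawn structures, and the methyl group on O7 appears unchanged on both sides. Reactant and product contain the same atoms, and each is drawn as a neutral molecule with no ring. The product, `C[O:7][CH:1]=[CH2:9]`, is methyl vinyl ether. C9-C1 rises to a double bond. C1 now bears the former H9, O7 and the doubly bonded C9, and C9 is a methylene end with two hydrogens.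
Counted from the reactant at its lowest located minimum; in this class one molecule passes through the saddle point; all at B3LYP-D3(BJ)/def2-SVP in the gas phase, the geometries and harmonic frequencies too. Zero-point energy is what a molecule's vibrations keep at absolute zero; a barrier takes in its change from starting point to saddle point. The barrier goes from 22.1 kcal/mol in electronic energy to 20.5 kcal/mol with zero-point energy: by -1.6 kcal/mol. In the 117 reactions counted for this class the median correction is -2.0 kcal/mol, four in five from -2.6 kcal/mol to -1.6 kcal/mol. What to try on a further reaction of the class: take off 2.0 kcal/mol, allow a margin of 0.6 kcal/mol; at least four cases in five stayed inside that. Here: 22.1 kcal/mol less 2.0 kcal/mol leaves 20.1 kcal/mol, against 20.5 kcal/mol computed: 0.4 kcal/mol apart, inside the margin.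

How often such an estimate holds was counted on some computed cases of the class; for further cases it may hold less often.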